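`c1ccc([C:9]#[N+:4][CH2-:8])cc1.FC(F)(F)[C:3]#[CH:1]`

The bonds to be made are C9-C1 and C8-C3, in the reaction `c1ccc([C:9]#[N+:4][CH2-:8])cc1.FC(F)(F)[C:3]#[CH:1]>>FC(F)(F)[C:3]1=[CH:1][C:9](c2ccccc2)=[N:4][CH2:8]1`. The step drawn here, read from left to right, is a 1,3-dipolar cycloaddition of a nitrile ylide to an alkyne. Two molecules stand on the left. The nitrile ylide is an open chain of C9, N4 and C8. C9 carries a phenyl group and is joined to N4 by a triple bond. N4 bears a formal positive charge. C8 is a methylene carbon with a formal negative charge, attached to N4 by a single bond. The second molecule is a terminal alkyne: a triple bond joins C1, which carries one hydrogen, to C3, which carries the trifluoromethyl group. One neutral molecule stands on the right, a five-membered ring of four carbons and one nitrogen. The new bond C9-C1 links the phenyl-bearing carbon to the hydrogen-bearing alkyne carbon. The new bond C8-C3 links the methylene carbon to the carbon with the trifluoromethyl group. Neither of the two new bonds replaces a bond that is lost: every pair of atoms bonded on the left is still bonded on the right. C1-C3 is drawn as a double bond in the product, and C9 and N4 are likewise joined by a double bond there. The formal charges on N4 and C8 are gone from the drawing of the product. In the ring, C8 is a methylene carbon bonded to N4 and C3, and C9 keeps the phenyl group as its third substituent beside C1 and N4.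
Each reaction energy is taken between the separate, relaxed molecules of the two sides; electronic energies in the gas phase are used throughout; the geometries come from B3LYP-D3(BJ)/def2-SVP and stay the same at both levels. From B3LYP-D3(BJ)/def2-SVP to ωB97M-V/def2-TZVP this step's reaction energy goes from -101.0 kcal/mol to -103.6 kcal/mol; the shift is -2.6 kcal/mol. In this class, with 296 steps counted, the shift has a median of -2.9 kcal/mol, eight of ten from -4.5 kcal/mol to -2.2 kcal/mol; this step, one of those counted, lies inside that span. On a further step of the class, the estimate of the reaction energy at ωB97M-V/def2-TZVP is the value at B3LYP-D3(BJ)/def2-SVP less 2.9 kcal/mol, allowing 1.6 kcal/mol, as far as that span reaches from the median; the margin is on the shift between the two levels alone, not on how accurate either level is. Applied to this step, the rule turns -101.0 kcal/mol into -103.9 kcal/mol (less 2.9 kcal/mol), against -103.6 kcal/mol at ωB97M-V/def2-TZVP; 0.3 kcal/mol apart, inside the margin.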